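The azomethine ylide `[CH2-:7]/[N+:6](C)=[CH:9]\[C:3](C)=O` has a methyl group on N6, and N6 links two carbons: C7, a bare methylene end, and C9, which carries an acetyl group through C3. The alkene `[CH2:1]=[C:5](C)C` has a bare methylene end at C1 and, at C5, a carbon bearing two methyl groups. The reaction as drawn is `C/[N+:6]([CH2-:7])=[CH:9]/[C:3](C)=O.C[C:5](C)=[CH2:1]>>C[N:6]1[CH2:7][C:5](C)(C)[CH2:1][C@H:9]1[C:3](C)=O`. C9-C1 forms and C7-C5 forms, and the product is a ring of five atoms.

What differs between the two members? The group on C9 differs and nothing else. The acetyl member starts from the ylide above, and the hydrogen member starts from `[CH2:9]=[N+:6]([CH2-:7])C`, with a hydrogen in place of the acetyl group. C9 gains a bond in this step, and the change sits on that reacting atom itself.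

What should this group do to the barrier? The forecaster reasoned that the two methyl groups of the alkene would push electron density into its double bond. An acetyl group on C9 would pull density out of the ylide and lower its empty orbital, and that should give a better matched interaction with the filled orbital of the alkene. That better match should lower the barrier. The acetyl group would also stabilise the starting ylide by conjugation, and some of that stabilisation should be lost as C9 pyramidalizes. The forecaster concluded that the electronic match would outweigh this loss. The forecaster guessed that the acetyl member would have the lower barrier, and it guessed a definite gap between the two members.

The level is ωB97M-V/def2-TZVP//B3LYP-D3(BJ)/def2-SVP in the gas phase, the energies are given in electronic energy and a barrier is counted from the separated molecules, unless something else is named. The blind forecast that the acetyl member would have the lower barrier does not hold: the barrier in electronic energy above the separated molecules at ωB97M-V/def2-TZVP//B3LYP-D3(BJ)/def2-SVP in the gas phase for the hydrogen member, 2.7 kcal/mol, is lower than that for the acetyl member, 8.7 kcal/mol. As to the size of the gap, the blind forecast of 2.0 kcal/mol for the gap by which the acetyl member would lie below the other, both barriers taken in electronic energy above the separated molecules at ωB97M-V/def2-TZVP//B3LYP-D3(BJ)/def2-SVP in the gas phase, came out 8.0 kcal/mol too large. From one member to the other, the barrier in electronic energy above the separated molecules at ωB97M-V/def2-TZVP//B3LYP-D3(BJ)/def2-SVP in the gas phase of the acetyl member lies 6.0 kcal/mol above that of the hydrogen member. For the geometries' own level, the barrier in electronic energy above the separated molecules at B3LYP-D3(BJ)/def2-SVP in the gas phase for the hydrogen member, -0.6 kcal/mol, is lower than that for the acetyl member, 4.6 kcal/mol.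

What do the two transition states look like? The transition state of the acetyl member is s-cis, and in that of the hydrogen member the reacting atoms form a ring of five atoms. Bond orders are Wiberg bond orders in the IAO basis, at B3LYP-D3(BJ)/def2-SVP. The transition state is early in both members.

How far has each new bond come? Start at the carbon that bears the change, with C9-C1: the share of its change in bond order that C9-C1 has made at the transition state of the hydrogen member, 25%, and that at the transition state of the acetyl member, 26%, are about the same. Then comes C7-C5, the bond at the methylene end of the ylide: the share of its change in bond order that C7-C5 has made at the transition state of the acetyl member, 37%, is larger than that at the transition state of the hydrogen member, 24%. The mean share of their change in bond order that the two forming bonds have made at the transition state of the acetyl member, 32%, is larger than that at the transition state of the hydrogen member, 24%. Within the hydrogen member, at the transition state of the hydrogen member, C9-C1 and C7-C5 are about equally far along.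

How evenly do the two bonds change? In the calculation, the synchronicity at the transition state of the hydrogen member, 0.98, is larger than that at the transition state of the acetyl member, 0.82.

Where does the step end? For the two products, the reaction energy in electronic energy between the separate, relaxed molecules of the two sides at ωB97M-V/def2-TZVP//B3LYP-D3(BJ)/def2-SVP in the gas phase for the acetyl member, -55.8 kcal/mol, is higher than that for the hydrogen member, -71.9 kcal/mol.

Does the share of C7-C5 go along with the barrier here?

In this pair the lower barrier in electronic energy above the separated molecules at ωB97M-V/def2-TZVP//B3LYP-D3(BJ)/def2-SVP in the gas phase goes with the smaller share of its change in bond order that C7-C5 has made at the transition state.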